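`CO[CH2:1][CH2:4][CH:8]=O`

Two bonds have to break and one has to be made. C1-H1 breaks, C4-C8 breaks, and C8-H1 forms. The starting molecule is `CO[CH2:1][CH2:4][CH:8]=O`, a chain in which C1 carries the methoxy oxygen and H1, C4 is the methylene carbon next to it, and C8 is the aldehyde carbon.

What is left when these changes are done? C8 leaves with its oxygen and with H1 as `O=[CH2:8]`. C1 and C4 stay joined, and in the drawn product `CO[CH:1]=[CH2:4]` C1-C4 rises to a double bond. So one molecule becomes two.

How are the reacting atoms arranged where the hydrogen passes over? H1 goes from C1 to C8, and these two carbons are linked through C4. At the saddle point C1, C4, C8 and H1 form a ring of four atoms.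

How high is the climb to that saddle point? An energy needs its convention: unless something else is named, an energy here is an electronic energy at B3LYP-D3(BJ)/def2-SVP in the gas phase, and a barrier is counted from the minimum at the reactant end of the path. The saddle point and the minima on both sides of it were optimised at B3LYP-D3(BJ)/def2-SVP, and there the calculation gives a 69.5 kcal/mol barrier in electronic energy above the minimum at the reactant end of the path at B3LYP-D3(BJ)/def2-SVP in the gas phase. For the fragmentation as a whole it gives a reaction energy of 26.2 kcal/mol in electronic energy between the minima at the two ends of the path at B3LYP-D3(BJ)/def2-SVP in the gas phase.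

What does the same functional give when its dispersion term is left off? The single points yield a 70.1 kcal/mol barrier in electronic energy above the minimum at the reactant end of the path at B3LYP/def2-SVP//B3LYP-D3(BJ)/def2-SVP in the gas phase. As the calculation has it, going from B3LYP-D3(BJ)/def2-SVP to B3LYP/def2-SVP//B3LYP-D3(BJ)/def2-SVP, in electronic energy in the gas phase, moves the barrier, counted from the minimum at the reactant end of the path, by 0.7 kcal/mol, which counts as about the same. For the two ends of the path they yield a reaction energy of 26.0 kcal/mol in electronic energy between the minima at the two ends of the path at B3LYP/def2-SVP//B3LYP-D3(BJ)/def2-SVP in the gas phase.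

What does the other functional, with its own basis set, give on these structures? The calculation gives a 71.7 kcal/mol barrier in electronic energy above the minimum at the reactant end of the path at ωB97M-V/def2-TZVP//B3LYP-D3(BJ)/def2-SVP in the gas phase, and for the ends of the path a reaction energy of 27.1 kcal/mol in electronic energy between the minima at the two ends of the path at ωB97M-V/def2-TZVP//B3LYP-D3(BJ)/def2-SVP in the gas phase. Against the level of the geometries, going from B3LYP-D3(BJ)/def2-SVP to ωB97M-V/def2-TZVP//B3LYP-D3(BJ)/def2-SVP, in electronic energy in the gas phase, raises the barrier, counted from the minimum at the reactant end of the path, by 2.2 kcal/mol.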